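The ring of atoms in which the bonds change comes from two molecules, in the reaction as drawn: `[N-:3]=[N+:1]=[O:4].Brc1ccc(C[C:8]#[CH:2])cc1>>Brc1ccc(C[c:8]2[o:4][n:1][n:3][cH:2]2)cc1`. As drawn, from left to right, this step is a 1,3-dipolar cycloaddition of nitrous oxide to an alkyne. The ring has five atoms, three from nitrous oxide and two from the alkyne. Nitrous oxide is an open chain of O4, N1 and N3 joined by double bonds, with a formal positive charge on N1 in the middle and a formal negative charge on N3 at one end. The alkyne is a terminal one: C2 carries a hydrogen, and C8 carries a methylene group that links it to a benzene ring with a bromine para to that link. The product is a single neutral molecule, a five-membered heterocycle that carries the bromobenzyl group. Two bonds are new on the product side. O4-C8 forms between the oxygen end of the chain and the alkyne carbon with the methylene group, and N3-C2 forms between the nitrogen end and the alkyne carbon with the hydrogen. No bond is gone outright. Written with localised bonds, the ring shows that O4-N1 drops to a single bond, and the triple bond C8-C2 becomes a double bond. A reaction energy here is the product side's energy less the reactant side's, taken between the separate, relaxed molecules of the two sides; the class is one in which two molecules become one; the level is B3LYP-D3(BJ)/def2-SVP in the gas phase, for geometries and harmonic frequencies too. The correction of this step is +3.6 kcal/mol: its reaction energy is -47.1 kcal/mol in electronic energy and -43.5 kcal/mol with zero-point energy. Zero-point energy is what vibrations hold even at absolute zero; two molecules end as one, so free motion has turned into further vibrations, and the product side holds more zero-point energy. For the 22,029 computed steps of whatever class in which two molecules become one, the largest with 28 non-hydrogen atoms, the median correction is +4.5 kcal/mol, four in five from +3.4 kcal/mol to +5.6 kcal/mol; so a step of no known class is estimated by its electronic reaction energy plus 4.5 kcal/mol, with 1.1 kcal/mol as the margin. That count is mostly of cycloadditions, though, and a whole class of any kind can lie outside its margin. Among 56 counted steps of this class the median correction is +3.5 kcal/mol; +3.2 kcal/mol to +3.9 kcal/mol holds four in five; the step told here stands inside that range. Knowing the class sharpens the estimate: add 3.5 kcal/mol to the electronic reaction energy of a further step to reach the one with zero-point energy, margin 0.4 kcal/mol, that range's farthest reach from its median; neither margin says how accurate a reaction energy is at this level: each measures the spread of the correction. Worked on this step, the rule by the count of molecules gives -42.6 kcal/mol; computed: -43.5 kcal/mol; 0.9 kcal/mol apart, inside the count's margin of 1.1 kcal/mol. The class's rule on this step: -47.1 kcal/mol plus 3.5 kcal/mol gives -43.6 kcal/mol, 0.1 kcal/mol from the computed -43.5 kcal/mol, inside the class's margin of 0.4 kcal/mol; on this step the class's rule is the closer of the two.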